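Read from left to right, `C=C/[CH:8]=[CH:5]\[CH:1]=[C:2](\C(F)(F)F)[CH2:3]C>>C=C[CH2:8]/[CH:5]=[CH:1]\[C:2](C(F)(F)F)=[CH:3]\C` carries a trifluoromethyl group on C2, a methyl group on C3 and a vinyl group on C8. Besides the methyl group, C3 bears H3, and C2 is its neighbour; C1 and C5 link C2 to C8 along the chain. In the product the former H3 stands on C8, so H3-C8 forms and H3-C3 breaks. The drawing also moves the double bonds: C3-C2 rises to a double bond, C2-C1 drops to a single bond, C1-C5 rises to a double bond and C5-C8 drops to a single bond.

The step drawn here, read from left to right, is a [1,5]-sigmatropic hydrogen shift.

How high is the saddle point above the reactant? What becomes of that number as the bare electronic energy gives way to other kinds of energy? And from where is it counted?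

What follows is electronic energy at ωB97M-V/def2-TZVP on geometries from B3LYP-D3(BJ)/def2-SVP in the gas phase wherever nothing else is named, with each barrier counted from the reactant at its lowest located minimum. For this step the calculation gives a barrier in electronic energy above the reactant at its lowest located minimum at ωB97M-V/def2-TZVP//B3LYP-D3(BJ)/def2-SVP in the gas phase that comes to 43.9 kcal/mol. Zero-point energy comes in first, and the step then shows a barrier in electronic energy with zero-point energy above the reactant at its lowest located minimum at ωB97M-V/def2-TZVP//B3LYP-D3(BJ)/def2-SVP in the gas phase that comes to 40.2 kcal/mol. Enthalpy is the next kind, with a barrier in enthalpy above the reactant at its lowest located minimum at ωB97M-V/def2-TZVP//B3LYP-D3(BJ)/def2-SVP in the gas phase that comes to 39.6 kcal/mol. Free energy comes after it, and the saddle point stands at a barrier in free energy (harmonic, 1 atm) above the reactant at its lowest located minimum at ωB97M-V/def2-TZVP//B3LYP-D3(BJ)/def2-SVP in the gas phase that comes to 41.5 kcal/mol. The treatment of the low modes is a further choice, and the computed value with it is a barrier in free energy (low modes after Grimme, 1 atm) above the reactant at its lowest located minimum at ωB97M-V/def2-TZVP//B3LYP-D3(BJ)/def2-SVP in the gas phase that comes to 41.1 kcal/mol.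

For a dissolved species, the standard state of a free energy is the reference concentration to which its free energy refers. Moved to a molar standard state, the harmonic treatment yields a barrier in free energy (harmonic, 1 M) above the reactant at its lowest located minimum at ωB97M-V/def2-TZVP//B3LYP-D3(BJ)/def2-SVP in the gas phase that comes to 41.5 kcal/mol. The low-mode treatment on the same footing yields a barrier in free energy (low modes after Grimme, 1 M) above the reactant at its lowest located minimum at ωB97M-V/def2-TZVP//B3LYP-D3(BJ)/def2-SVP in the gas phase that comes to 41.1 kcal/mol.

Each of these barriers starts from the reactant at its lowest located minimum. The minimum at the reactant end of the path is a starting point of its own, and from it the saddle point stands at a barrier in electronic energy above the minimum at the reactant end of the path at ωB97M-V/def2-TZVP//B3LYP-D3(BJ)/def2-SVP in the gas phase that comes to 37.4 kcal/mol.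

The step has a 0.4 kcal/mol reaction energy in electronic energy between the minima at the two ends of the path at ωB97M-V/def2-TZVP//B3LYP-D3(BJ)/def2-SVP in the gas phase. The path also shows a 2.6 kcal/mol reaction energy in electronic energy between the minima at the two ends of the path at B3LYP-D3(BJ)/def2-SVP in the gas phase.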